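What barrier and what lengths of the changing bonds belong to the step `O=C(CC)/C=C/C(C/C=C(\C)CC[CH:7]=[O:11])(C)C.C1[N:1]([C@@H](CC1)[C:6](=O)[OH:8])[C:10]1CCOC[CH:4]=1>>C(C/C(C)=C/CC(/C=C/C(CC)=O)(C)C)[C@@H:7]([C@H:4]1/[C:10](CCOC1)=[N+:1]1\CCC[C@H]1[C:6](=O)[O-:8])[OH:11]`?

The forecaster reasoned from the structures that the enamine carbon C4 should attack the aldehyde carbon C7 and that the acid should hand its proton H8 to O11.

In the drawn reactants C7 is the aldehyde carbon, double-bonded to O11, on a chain that also holds an enone. C4 is a ring carbon double-bonded to C10, and C10 carries N1 of the proline ring. H8 sits on O8 of the carboxylic acid, whose other oxygen is double-bonded to C6. In the drawn product C7-C4 and O11-H8 are new bonds and H8-O8 is lost. C10-C4 becomes single, N1-C10 becomes a double bond and C7-O11 falls to a single bond. N1 carries a formal positive charge and O8 a formal negative one.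

The forecaster argued that separated charge would be poorly stabilised in the gas phase, so the proton should move with the attack. The forecaster expected the product to be poorly stabilised in the gas phase as well. The forecaster concluded that the transition state should be fairly late and that C7-C4 should be well advanced. The forecaster expected H8 to sit roughly between O8 and O11 and somewhat nearer O11. On the energy, the forecaster reasoned that the ring oxygen should lower the nucleophilicity of C4 slightly. The forecaster judged the aldehyde to be a good electrophile. The forecaster expected the long chain with its enone to stabilise the reactant side and the transition state about equally. The forecaster argued that tightening the two partners into an ordered cyclic arrangement should cost extra in free energy on top of the electronic barrier.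

The drawing shows an addition of a proline enamine to an aldehyde.

Coordinates and energies were obtained with OrbMol v2, which is a neural network potential.

The measure is gas-phase free energy (298 K and 1 atm, low modes after Grimme), from the complex of the two partners.

The calculation arrives at a barrier that comes to 11.4 kcal/mol. The blind forecast of 14.0 kcal/mol for the barrier proved 2.6 kcal/mol too high. The overall balance is a 0.0 kcal/mol reaction energy from one end of the path to the other. Only one starting conformer and arrangement of the partners was followed.

The Wiberg bond orders were taken from GFN2-xTB.

The new carbon-carbon bond appears as C7-C4 measuring 1.98 Å in the transition state. The forecast of 2.02 Å for C7-C4 came out 0.04 Å too long. Beside it stands C7-C4 measuring 1.57 Å at the product end. The bonds around the enamine carbon carry C7-C4 with a bond order of 0.43 in the transition state, C10-C4 with a bond order of 1.33 and N1-C10 with a bond order of 1.39. The carbon-oxygen bonds carry C7-O11 with a bond order of 1.42 and O8-C6 with a bond order of 1.25. Around H8 stand H8-O8 measuring 0.99 Å in the path's first minimum and O11-H8 measuring 0.99 Å at the path's product end. Its two bonds carry O11-H8 with a bond order of 0.22 in the transition structure and H8-O8 with a bond order of 0.61. O11-H8 at the transition state, 1.40 Å, is longer than H8-O8, 1.07 Å. The forecaster's guess that H8 would sit somewhat nearer O11 did not hold. The blind guess of 1.30 Å for O11-H8 in the transition structure ended up 0.10 Å too short. The potential imitates ωB97M-V/def2-TZVPD. To agree with DFT on similar steps, the energy of the saddle point was lowered by three tenths of a kcal/mol.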